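`c1ccc([C:9]2=[N:7][C@@H:1](c3ncco3)[CH2:3]2)cc1`

I start with the drawing. Both molecules hold a four-membered ring of C9, N7, C1 and C3, with a phenyl group on C9 and a methylene at C3. The oxazol-2-yl member is `c1ccc([C:9]2=[N:7][C@@H:1](c3ncco3)[CH2:3]2)cc1`. The cyclopropyl member is `c1ccc([C:9]2=[N:7][C@H:1](C3CC3)[CH2:3]2)cc1`. That is the one change, and it sits on C1. C3-C1 breaks, so the ring opens. C3-C9 rises to a double bond, C9-N7 drops to a single bond, and N7-C1 rises to a double bond. The varied group therefore stands directly on a reacting atom. The products are `C=C(/N=C\c1ncco1)c1ccccc1` and `C=C(/N=C\C1CC1)c1ccccc1`.

The forecaster pictured C1 as largely planar at the transition state, with a developing p-orbital. The forecaster reasoned that a group on C1 able to delocalize that density should lower the barrier. A cyclopropyl group would help through its bent ring bonds, but that help should be limited. An oxazol-2-yl ring should conjugate directly with the new double bond to C1, and it should pass electron density either way. The forecaster expected the oxazol-2-yl member to have the lower barrier, and it also guessed the size of the gap.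

Now I need energies. Energies are given in electronic energy at ωB97M-V/def2-TZVP//B3LYP-D3(BJ)/def2-SVP in the gas phase, unless something else is named, and a barrier is counted from the reactant at its lowest located minimum. On the direction of the effect, the blind forecast that the oxazol-2-yl member would have the lower barrier holds: the barrier in electronic energy above the reactant at its lowest located minimum at ωB97M-V/def2-TZVP//B3LYP-D3(BJ)/def2-SVP in the gas phase for the oxazol-2-yl member, 38.7 kcal/mol, is lower than that for the cyclopropyl member, 40.3 kcal/mol. As for its size, the blind forecast of 3.0 kcal/mol for the gap by which the oxazol-2-yl member would lie below the other, both barriers taken in electronic energy above the reactant at its lowest located minimum at ωB97M-V/def2-TZVP//B3LYP-D3(BJ)/def2-SVP in the gas phase, came out 1.4 kcal/mol too large, which counts as a hit. Set side by side, the barrier in electronic energy above the reactant at its lowest located minimum at ωB97M-V/def2-TZVP//B3LYP-D3(BJ)/def2-SVP in the gas phase of the oxazol-2-yl member lies 1.6 kcal/mol below that of the cyclopropyl member.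

Now the two transition states. I take the bond that ends on the atom carrying the group. The bond to ask about is C3-C1. C3-C1 at the transition state of the cyclopropyl member, 2.15 Å, and that bond at the transition state of the oxazol-2-yl member, 2.16 Å, are about the same. I note that and move on.

I also want to know how far each member has travelled. For that, by bond order is meant the Wiberg bond order in the IAO basis, at B3LYP-D3(BJ)/def2-SVP. The transition state is central in both members.

Where does each step end? The reaction energy in electronic energy between the separate, relaxed molecules of the two sides at ωB97M-V/def2-TZVP//B3LYP-D3(BJ)/def2-SVP in the gas phase for the oxazol-2-yl member, 3.9 kcal/mol, is higher than that for the cyclopropyl member, 0.0 kcal/mol.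

One more pair of barriers remains. The barrier in electronic energy above the reactant at its lowest located minimum at B3LYP-D3(BJ)/def2-SVP in the gas phase for the cyclopropyl member, 36.6 kcal/mol, is higher than that for the oxazol-2-yl member, 33.8 kcal/mol.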